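`COCc1ccc([C:2]2=[CH:7][C:3](=[O:4])[C:9](=[O:10])[O:1]2)cc1`

Groups first, as drawn: C2 carries a phenyl ring with a methoxymethyl group para to it, C7 next to it carries one hydrogen, and C3 and C9 are neighbouring carbonyl carbons, with O4 on C3 and O10 on C9; the whole reaction reads `COCc1ccc([C:2]2=[CH:7][C:3](=[O:4])[C:9](=[O:10])[O:1]2)cc1>>COCc1ccc([C:2]([CH:7]=[C:3]=[O:4])=[O:1])cc1.[C-:9]#[O+:10]`. As drawn, from left to right, this step is a loss of carbon monoxide from a furan-2,3-dione to an alpha-oxoketene. The reactant `COCc1ccc([C:2]2=[CH:7][C:3](=[O:4])[C:9](=[O:10])[O:1]2)cc1` has one five-membered ring besides the phenyl ring: O1, C2, C7, C3, C9 and back to O1. O1 is the one ring oxygen and links C2 to C9. C2 is doubly bonded to C7 and singly bonded to O1 and to the phenyl ring. C9 has three neighbours: O1, C3 and its carbonyl oxygen O10. C9 is therefore tied to the rest of the molecule by two single bonds, O1-C9 and C9-C3, and these are the two bonds that break. The ring opens, and C9 and O10 leave as a separate molecule, carbon monoxide, `[C-:9]#[O+:10]`, drawn with a triple bond between them, a formal minus charge on C9 and a formal plus charge on O10. The open chain `COCc1ccc([C:2](=[O:1])[CH:7]=[C:3]=[O:4])cc1` is what remains. O1-C2 rises to a double bond, so C2 is now a ketone carbon bearing the phenyl ring. C7-C2 drops to a single bond. C3-C7 rises to a double bond, so C3 is the central carbon of a ketene, with C7 and O4 as its two neighbours. C3-O4 is drawn double on both sides. C7 still bears its hydrogen, and the methoxymethyl group is drawn the same on both sides. Gas phase, electronic energies, barriers from the reactant at its lowest located minimum; the geometries come from B3LYP-D3(BJ)/def2-SVP. The barrier of this step: 28.9 kcal/mol at B3LYP/def2-SVP; 28.7 kcal/mol at B3LYP-D3(BJ)/def2-SVP; the move, -0.2 kcal/mol. Eight of ten of the 219 steps of its class computed alike show a move between -1.0 kcal/mol and -0.2 kcal/mol, with a median of -0.5 kcal/mol: this step lies at the upper edge of that span. Between B3LYP/def2-SVP and B3LYP-D3(BJ)/def2-SVP the class's median move is small, -0.5 kcal/mol: on a next step of this class computed alike it is the allowance that counts: 0.5 kcal/mol around the barrier at B3LYP/def2-SVP with the median added, as in eight of ten or more of these steps. On this step itself 28.9 kcal/mol with the median added gives 28.4 kcal/mol, 0.3 kcal/mol from the 28.7 kcal/mol at B3LYP-D3(BJ)/def2-SVP: within that allowance.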